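How much does the barrier of this one step depend on the level of theory?

Let us begin with the ring of atoms in which the bonds change, and with the reaction `O=C(C(F)(F)F)/[CH:1]=[S+:5]/[O-:9].c1cc(C[C:2]#[CH:3])co1>>O=C(C(F)(F)F)[C@H:1]1[S:5][O:9][C:2](Cc2ccoc2)=[CH:3]1`: at the saddle point, C1, S5, O9, C2 and C3 form a ring of five atoms. As drawn, from left to right, this step is a 1,3-dipolar cycloaddition of a sulfine (a thiocarbonyl oxide) to an alkyne. This sulfine has two forms, and this step starts from the one with the larger group on carbon across from the oxygen; its barrier and reaction energy count from that form alone.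

Now read the two sides atom by atom. In the sulfine, C1 carries a carbonyl group with a trifluoromethyl group on it, and S5 links C1 to O9. In the alkyne, C3 is the terminal carbon, and C2 bears a methylene group attached to the furan ring. Two bonds form: C1-C3 and O9-C2. C1-S5 drops to a single bond, and C2-C3, drawn triple on the left, stands as a double bond on the right.

The saddle point and the minima on both sides were optimised at B3LYP-D3(BJ)/def2-SVP in the gas phase. Every other level here is a single point on those geometries. Three questions stand open. How high is the barrier? What is the reaction energy? How far does each number differ from level to level?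

Unless something else is named, barriers are counted from the separated molecules and given in electronic energy, in the gas phase, at B3LYP-D3(BJ)/def2-SVP. At the geometry's own level, the calculation puts the step at an 8.9 kcal/mol barrier above the separated molecules, in electronic energy at B3LYP-D3(BJ)/def2-SVP in the gas phase. The two sides are separated by a -67.6 kcal/mol reaction energy between the separate, relaxed molecules of the two sides, in electronic energy at B3LYP-D3(BJ)/def2-SVP in the gas phase.

Keep the basis set and take B3LYP/def2-SVP next. The step now shows a 15.9 kcal/mol barrier above the separated molecules, in electronic energy at B3LYP/def2-SVP//B3LYP-D3(BJ)/def2-SVP in the gas phase. Its two sides come with a -59.1 kcal/mol reaction energy between the separate, relaxed molecules of the two sides, in electronic energy at B3LYP/def2-SVP//B3LYP-D3(BJ)/def2-SVP in the gas phase. Going from B3LYP-D3(BJ)/def2-SVP to B3LYP/def2-SVP//B3LYP-D3(BJ)/def2-SVP, in electronic energy in the gas phase, raises the barrier, counted from the separated molecules, by 7.0 kcal/mol.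

Now change the basis set alone and take B3LYP-D3(BJ)/def2-TZVP. This single point gives a 16.8 kcal/mol barrier above the separated molecules, in electronic energy at B3LYP-D3(BJ)/def2-TZVP//B3LYP-D3(BJ)/def2-SVP in the gas phase. For the two sides, it gives a -48.3 kcal/mol reaction energy between the separate, relaxed molecules of the two sides, in electronic energy at B3LYP-D3(BJ)/def2-TZVP//B3LYP-D3(BJ)/def2-SVP in the gas phase. Going from B3LYP-D3(BJ)/def2-SVP to B3LYP-D3(BJ)/def2-TZVP//B3LYP-D3(BJ)/def2-SVP, in electronic energy in the gas phase, raises the barrier, counted from the separated molecules, by 7.9 kcal/mol.

The next level gives the step an 8.5 kcal/mol barrier above the separated molecules, in electronic energy at PBE0-D3(BJ)/def2-SVP//B3LYP-D3(BJ)/def2-SVP in the gas phase. The two sides show a -74.8 kcal/mol reaction energy between the separate, relaxed molecules of the two sides, in electronic energy at PBE0-D3(BJ)/def2-SVP//B3LYP-D3(BJ)/def2-SVP in the gas phase. Going from B3LYP-D3(BJ)/def2-SVP to PBE0-D3(BJ)/def2-SVP//B3LYP-D3(BJ)/def2-SVP, in electronic energy in the gas phase, moves the barrier, counted from the separated molecules, by 0.4 kcal/mol: the two values count as about the same.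

Two levels remain, each with its own basis set. The first is M06-2X/6-311+G(d,p), with a 14.5 kcal/mol barrier above the separated molecules, in electronic energy at M06-2X/6-311+G(d,p)//B3LYP-D3(BJ)/def2-SVP in the gas phase. Its value for the two sides is a -66.2 kcal/mol reaction energy between the separate, relaxed molecules of the two sides, in electronic energy at M06-2X/6-311+G(d,p)//B3LYP-D3(BJ)/def2-SVP in the gas phase. Going from B3LYP-D3(BJ)/def2-SVP to M06-2X/6-311+G(d,p)//B3LYP-D3(BJ)/def2-SVP, in electronic energy in the gas phase, raises the barrier, counted from the separated molecules, by 5.6 kcal/mol.

The second is ωB97X-D/def2-TZVP, with a 22.4 kcal/mol barrier above the separated molecules, in electronic energy at ωB97X-D/def2-TZVP//B3LYP-D3(BJ)/def2-SVP in the gas phase. For the two sides, it has a -53.1 kcal/mol reaction energy between the separate, relaxed molecules of the two sides, in electronic energy at ωB97X-D/def2-TZVP//B3LYP-D3(BJ)/def2-SVP in the gas phase. Going from B3LYP-D3(BJ)/def2-SVP to ωB97X-D/def2-TZVP//B3LYP-D3(BJ)/def2-SVP, in electronic energy in the gas phase, raises the barrier, counted from the separated molecules, by 13.5 kcal/mol.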